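As drawn, the reaction is `O=[N+]([O-])c1ccc([C:5]2=[CH:3][C@@H:7]3[C:6](C(F)(F)F)=[CH:11][C@H:2]2[C:1](=O)[O:8]3)cc1>>O=[C:1]=[O:8].O=[N+]([O-])c1ccc(-[c:5]2[cH:2][cH:11][c:6](C(F)(F)F)[cH:7][cH:3]2)cc1`. C2 bears the carbonyl carbon C1, and its neighbour C5 carries the nitrophenyl group. C7 bears the ester oxygen O8, and its neighbour C6 carries the trifluoromethyl group. Each substituted ring carbon stands in a drawn double bond, C5-C3 on one side and C11-C6 on the other. The carbocycle that carries these groups has six ring atoms, and the ester unit bridges it. The bonds C2-C1 and C7-O8 must break. Carbon dioxide leaves, and the ring that remains is drawn as a benzene ring bearing both substituents.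

As drawn, from left to right, this step is a retro-Diels-Alder loss of carbon dioxide from the bicyclic adduct of a 2-pyrone and an alkyne.

The forecaster reasoned that the step should be strongly downhill because carbon dioxide would leave as a very stable small molecule. One would expect the remaining ring to gain the full stabilization of a benzene ring, extended by conjugation with the nitrophenyl group. The forecaster expected the carbonyl of the ester to be upgraded to the two strong double bonds of carbon dioxide. For the barrier, the forecaster thought that the developing benzene ring should help the transition state. The forecaster judged that the groups on C5 and C6 would matter little to its height.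

The question now is how high the saddle point lies, and that needs a convention. Unless something else is named, an energy here is an electronic energy at ωB97M-V/def2-TZVP on geometries from B3LYP-D3(BJ)/def2-SVP in the gas phase, and a barrier is counted from the reactant at its lowest located minimum. The calculation finds a barrier in electronic energy above the reactant at its lowest located minimum at ωB97M-V/def2-TZVP//B3LYP-D3(BJ)/def2-SVP in the gas phase that comes to 19.1 kcal/mol. For the height of this saddle point, the blind forecast of 27.0 kcal/mol for the barrier in electronic energy above the reactant at its lowest located minimum at ωB97M-V/def2-TZVP//B3LYP-D3(BJ)/def2-SVP in the gas phase came out 7.9 kcal/mol too high.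

The bare electronic energy is the starting kind, and the other kinds of energy belong to the same saddle point. With zero-point energy, the calculation arrives at a barrier in electronic energy with zero-point energy above the reactant at its lowest located minimum at ωB97M-V/def2-TZVP//B3LYP-D3(BJ)/def2-SVP in the gas phase that comes to 17.3 kcal/mol. The enthalpy of activation is the enthalpy of the saddle point minus that of the reactant, each being the electronic energy with zero-point energy, thermal energy and the pressure-volume term added. The saddle point then shows a barrier in enthalpy above the reactant at its lowest located minimum at ωB97M-V/def2-TZVP//B3LYP-D3(BJ)/def2-SVP in the gas phase that comes to 17.5 kcal/mol. For free energy in the harmonic treatment, the calculation has a barrier in free energy (harmonic, 1 atm) above the reactant at its lowest located minimum at ωB97M-V/def2-TZVP//B3LYP-D3(BJ)/def2-SVP in the gas phase that comes to 17.3 kcal/mol. The low modes after Grimme lead to a barrier in free energy (low modes after Grimme, 1 atm) above the reactant at its lowest located minimum at ωB97M-V/def2-TZVP//B3LYP-D3(BJ)/def2-SVP in the gas phase that comes to 17.2 kcal/mol. Changing the standard state, the harmonic treatment brings a barrier in free energy (harmonic, 1 M) above the reactant at its lowest located minimum at ωB97M-V/def2-TZVP//B3LYP-D3(BJ)/def2-SVP in the gas phase that comes to 17.3 kcal/mol. The other standard state, with the low modes after Grimme, brings a barrier in free energy (low modes after Grimme, 1 M) above the reactant at its lowest located minimum at ωB97M-V/def2-TZVP//B3LYP-D3(BJ)/def2-SVP in the gas phase that comes to 17.2 kcal/mol.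

Where the step leads is a matter of the reaction energy. The step ends with a reaction energy in electronic energy between the minima at the two ends of the path at ωB97M-V/def2-TZVP//B3LYP-D3(BJ)/def2-SVP in the gas phase that comes to -47.5 kcal/mol. It also carries a reaction energy in electronic energy between the minima at the two ends of the path at B3LYP-D3(BJ)/def2-SVP in the gas phase that comes to -52.3 kcal/mol. The calculation also holds a reaction energy in electronic energy between the separate, relaxed molecules of the two sides at ωB97M-V/def2-TZVP//B3LYP-D3(BJ)/def2-SVP in the gas phase that comes to -44.1 kcal/mol. The blind forecast of -56.0 kcal/mol for the reaction energy in electronic energy between the separate, relaxed molecules of the two sides at ωB97M-V/def2-TZVP//B3LYP-D3(BJ)/def2-SVP in the gas phase came out 11.9 kcal/mol too low.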